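`Fc1ccccc1[C:2]#[N+:8][O-:7].COC[C:3]#[CH:4]>>COC[c:3]1[c:2](-c2ccccc2F)[n:8][o:7][cH:4]1`

`CC[C:2]#[N+:8][O-:7].COC[C:3]#[CH:4]>>CC[c:2]1[n:8][o:7][cH:4][c:3]1COC`

As drawn, from left to right, either reaction is a 1,3-dipolar cycloaddition of a nitrile oxide to an alkyne.

A single group separates the two reactions: the substituent on C2 of the nitrile oxide, which is 2-fluorophenyl in the 2-fluorophenyl member and ethyl in the ethyl member. In each nitrile oxide, C2 is triply bonded to N8, and N8, with a formal positive charge, is singly bonded to O7, which carries a formal negative charge. The partner in both members is the same terminal alkyne, methyl propargyl ether: C3 and C4 are joined by the triple bond, C4 bears a hydrogen, and C3 bears a methoxymethyl group. Two bonds form, C2-C3 and O7-C4, and none is drawn as breaking. C2-N8 drops to a double bond, as does C3-C4, and C2, C3, C4, O7 and N8 close a ring of five atoms. The changed group stands directly on C2, an atom that gains a bond. In the 2-fluorophenyl member, a benzene ring is attached there through one ring carbon, with fluorine on the neighbouring ring carbon; in the ethyl member, a two-carbon chain is attached through its methylene carbon. The products are neutral isoxazoles in which C2 bears the varied group, C3 the methoxymethyl group, and C4, bonded to O7, its hydrogen.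

The two barriers have one kind of zero: the separated molecules; the numbers compared are electronic energies in the gas phase; the geometries come from B3LYP-D3(BJ)/def2-SVP for both levels; a gap is called only where it is larger than 1.0 kcal/mol. The 2-fluorophenyl member's barrier stands at 17.1 kcal/mol and the ethyl member's at 15.0 kcal/mol at B3LYP/def2-SVP; between the two lies a gap of 2.1 kcal/mol, the ethyl member being the lower. At B3LYP-D3(BJ)/def2-SVP one finds a barrier of 8.3 kcal/mol for the 2-fluorophenyl member and of 8.4 kcal/mol for the ethyl member: 0.1 kcal/mol apart, and so too close to call. Going from B3LYP/def2-SVP to B3LYP-D3(BJ)/def2-SVP, the barrier of the 2-fluorophenyl member moves by -8.8 kcal/mol, that of the ethyl member by -6.6 kcal/mol; with its sign, as the ethyl member's barrier less the 2-fluorophenyl member's, the gap reads -2.1 kcal/mol and then +0.1 kcal/mol: a move of 2.2 kcal/mol. For the 101 pairs counted in this class, which 82 reactions make up, a barrier's move has a median size of 6.1 kcal/mol, a gap's move one of 0.5 kcal/mol, and eight of ten gaps move by no more than 1.0 kcal/mol; 51 of the pairs have a gap that is called at B3LYP/def2-SVP: at B3LYP-D3(BJ)/def2-SVP the order is kept in 40 of these, turned round in none and too close to call in 11; the count holds this pair too. For a further pair of this class, the gap at B3LYP/def2-SVP carries over to B3LYP-D3(BJ)/def2-SVP as it is, within 1.0 kcal/mol in eight cases of ten; a single barrier is another matter: its median move, 6.1 kcal/mol, is at least twice the gap's, 0.5 kcal/mol; these numbers are on the change of level alone, not on how true either level is. This pair's own move of the gap, 2.2 kcal/mol, lies beyond the 1.0 kcal/mol of eight in ten; the pair's order, called at B3LYP/def2-SVP, comes too close to call at B3LYP-D3(BJ)/def2-SVP.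

How often such an estimate holds was counted on some computed cases of the class; for further cases it may hold less often.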